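Groups first, read off the drawn reaction: `N#Cc1ccc([C:7]2=[CH:5][C@@H:3]([SiH3:1])[CH:2]=[CH:6]2)cc1>>N#Cc1ccc([C:7]2=[CH:6][C@H:2]([SiH3:1])[CH:3]=[CH:5]2)cc1`. Si1 with its three hydrogens is a silyl group, and it stands on C3, a ring carbon that also carries one hydrogen. The ring neighbours of C3 are C2 and C5, and each of those bears one hydrogen and nothing else. The one other substituent on the ring is an aryl group on C7: a benzene ring with a cyano group para to C7. The remaining ring atom, C6, bears one hydrogen and links C2 to C7. As drawn, from left to right, this step is a [1,5]-sigmatropic shift of a silyl group around a cyclopentadiene ring. The reactant has a five-membered carbon ring, running C7, C5, C3, C2, C6, with C7-C5 and C2-C6 drawn as double bonds and C3 as its one saturated carbon. Silicon keeps its three hydrogens and passes between two directly bonded ring carbons: Si1-C3 breaks and Si1-C2 forms. Around the ring, C3-C5 rises to a double bond, C6-C7 rises to a double bond, C2-C6 drops to a single bond and C7-C5 drops to a single bond. The aryl group stays on C7, and the cyano group has no part in any of these bonds. New in the product `N#Cc1ccc([C:7]2=[CH:6][C@H:2]([SiH3:1])[CH:3]=[CH:5]2)cc1` are the bond Si1-C2, with C2 now saturated and bearing silyl and one hydrogen, and the double bonds C3-C5 and C6-C7; C3 now bears one hydrogen alone. Set beside the reactant `N#Cc1ccc(C2=C[C@@H]([SiH3])C=C2)cc1`, the plain structure differs only in the stereo mark at the silyl-bearing carbon: the two are mirror images. On geometries from B3LYP-D3(BJ)/def2-SVP throughout: electronic energies in the gas phase, with barriers from the reactant at its lowest located minimum. This step's barrier is 11.5 kcal/mol at M06-2X/def2-TZVP and 12.6 kcal/mol at ωB97M-V/def2-TZVP: it moves by +1.1 kcal/mol. For that change the class's median is +1.0 kcal/mol over 212 steps computed alike; eight of ten lie between +0.7 kcal/mol and +1.1 kcal/mol; this step lies at the upper edge of that span. A next step of this class computed alike: its barrier at M06-2X/def2-TZVP plus the class's median, give or take 0.3 kcal/mol, is what to expect at ωB97M-V/def2-TZVP: it held in eight of ten or more of these steps. Tried on this step: 12.5 kcal/mol expected, 12.6 kcal/mol found at ωB97M-V/def2-TZVP: off by 0.1 kcal/mol, inside the allowance.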